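What could the forecaster see, and what was hidden from it? It had the two drawn structures, the list of bonds that change, and the method and medium; it had no number of the calculation. The reactant is `OCC#C[C@H]1CN1`, an alkyne that carries a hydroxymethyl group at one end and a three-membered ring of two carbons and a nitrogen at the other. With labels the step is `OC[C:8]#[C:6][C@H:5]1C[NH:7]1>>OC[C-:8]=[CH:6][C+:5]1C[NH:7]1`. H5 sits on the ring carbon C5 in the reactant and on the alkyne carbon C6 in the product. C5-H5 breaks and C6-H5 forms. C5 and C6 are bonded to each other, so the hydrogen moves between neighbours and the three reacting atoms make a ring of three. The product `OC[C-:8]=[CH:6][C+:5]1C[NH:7]1` is drawn with a positive formal charge on C5, next to N7, and a negative one on C8.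

What did the forecaster make of this? The forecaster reasoned that moving a hydrogen between two adjacent carbons through a bridging arrangement is costly in itself. It reasoned that the end point carries separated charges with nothing around to stabilise them. The forecaster thought that the lone pair on N7 would help the cation at C5 only in part, and that the hydroxymethyl group would give the anion at C8 weak support. The forecaster concluded that the barrier should be very high. It expected the saddle point to look like the product, with H5 closer to C6 than to C5. The breaking bond was expected to be stretched and the forming bond to be already contracted toward its final value.

Where is the hydrogen at the saddle point? To judge that, one needs the end values. The calculation gives C5-H5 measuring 1.10 Å at the reactant end of the path, and C6-H5 measuring 1.10 Å at the product end of the path. Between these ends, C5-H5 at the transition state, 1.58 Å, is longer than C6-H5, 1.21 Å.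

Lengths alone leave open how much bonding is left. A word on definitions is needed here: by bond order is meant the Wiberg bond order in the IAO basis, by charge the IAO charge, at B3LYP-D3(BJ)/def2-SVP. The calculation gives a bond order of 0.56 for C6-H5 at the transition state and a bond order of 0.28 for C5-H5. In terms of progress, on average the two forming and breaking bonds stand at 65% of their change in bond order. The calculation also gives a synchronicity of 0.94 at the transition state, and the path has a single stage.

Does charge build up where the drawing puts it? For the ring carbon the calculation gives C5 with a charge of -0.04 e at the reactant end of the path and C5 with a charge of 0.15 e at the transition state. The neighbouring bonds can be asked too: the calculation gives a bond order of 1.15 for C5-N7 and a bond order of 1.98 for C8-C6.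

How high is the climb? The convention has to be fixed beforehand: energies are given in electronic energy at M06-2X/def2-TZVP//B3LYP-D3(BJ)/def2-SVP in the gas phase, unless something else is named, and a barrier is counted from the minimum at the reactant end of the path. The calculation gives an 84.5 kcal/mol barrier in electronic energy above the minimum at the reactant end of the path at M06-2X/def2-TZVP//B3LYP-D3(BJ)/def2-SVP in the gas phase. For the whole step it gives a reaction energy of 51.3 kcal/mol in electronic energy between the minima at the two ends of the path at M06-2X/def2-TZVP//B3LYP-D3(BJ)/def2-SVP in the gas phase.

Now the guesses, one at a time. On the height: the blind forecast of 68.0 kcal/mol for the barrier in electronic energy above the minimum at the reactant end of the path at M06-2X/def2-TZVP//B3LYP-D3(BJ)/def2-SVP in the gas phase came out 16.5 kcal/mol too low. On the forming bond: the blind forecast of 1.22 Å for C6-H5 at the transition state came out 0.01 Å too long, which counts as a hit. On the breaking bond: the forecast of 1.42 Å for C5-H5 came out 0.16 Å too short. On the place of the saddle point along the path: the blind forecast that the transition state would be late holds: the transition state is late.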